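Look at the two molecules with me before any energy is mentioned. The enone `C1CC1[C:9]([CH:8]=[CH2:6])=[O:2]` carries a cyclopropyl ring on the carbonyl carbon C9, and C9 is also bonded to O2 and to the vinyl carbon C8, which ends in the methylene carbon C6. Its partner, `C1C[CH:7]=[CH:4]1`, is a ring of four carbons whose double bond lies between C4 and C7. Each of these two carbons bears one hydrogen and one ring methylene group.

What has to happen to reach `C1CC1[C:9]1=[CH:8][CH2:6][C@H:4]2CC[C@H:7]2[O:2]1`? Two bonds form: C6-C4 is a new bond between carbons, and O2-C7 is a new bond from oxygen to carbon. Within the enone, C6-C8 drops to a single bond, C9-O2 drops to a single bond, and C8-C9 rises to a double bond. In the four-membered ring, C4-C7 drops to a single bond. You can see that the product keeps both small rings and holds a new ring with one oxygen between them.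

At the saddle point the reacting atoms form a ring of six atoms, and its shape is endo. The saddle point and the minima on both sides were optimised at B3LYP-D3(BJ)/def2-SVP, and every other level is a single point on those structures.

Now you need a convention, and here it is: energies are given in electronic energy at B3LYP-D3(BJ)/def2-SVP in the gas phase, unless something else is named, and a barrier is counted from the separated molecules. How high is the climb at the geometry's own level? The calculation gives a barrier of 13.7 kcal/mol in electronic energy above the separated molecules at B3LYP-D3(BJ)/def2-SVP in the gas phase. And what lies on the far side? There the same treatment yields a -34.6 kcal/mol reaction energy in electronic energy between the separate, relaxed molecules of the two sides at B3LYP-D3(BJ)/def2-SVP in the gas phase.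

What does each other level say of this saddle point? Take the two levels of the first family in turn. With the first basis set you find a barrier of 16.4 kcal/mol in electronic energy above the separated molecules at M06-2X/6-31G(d)//B3LYP-D3(BJ)/def2-SVP in the gas phase. As for the shift, in electronic energy in the gas phase, the change from B3LYP-D3(BJ)/def2-SVP to M06-2X/6-31G(d)//B3LYP-D3(BJ)/def2-SVP raises the barrier, counted from the separated molecules, by 2.6 kcal/mol. With the next basis set you find a barrier of 18.0 kcal/mol in electronic energy above the separated molecules at M06-2X/6-311+G(d,p)//B3LYP-D3(BJ)/def2-SVP in the gas phase. Here in electronic energy in the gas phase, the change from B3LYP-D3(BJ)/def2-SVP to M06-2X/6-311+G(d,p)//B3LYP-D3(BJ)/def2-SVP raises the barrier, counted from the separated molecules, by 4.3 kcal/mol.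

Now the second family, which has three members. Its opening entry is a barrier of 17.0 kcal/mol in electronic energy above the separated molecules at ωB97X-D/def2-SVP//B3LYP-D3(BJ)/def2-SVP in the gas phase. Next in line stands a barrier of 19.0 kcal/mol in electronic energy above the separated molecules at ωB97X-D/6-311+G(d,p)//B3LYP-D3(BJ)/def2-SVP in the gas phase. For that level, in electronic energy in the gas phase, the change from B3LYP-D3(BJ)/def2-SVP to ωB97X-D/6-311+G(d,p)//B3LYP-D3(BJ)/def2-SVP raises the barrier, counted from the separated molecules, by 5.3 kcal/mol. The remaining entry is a barrier of 20.4 kcal/mol in electronic energy above the separated molecules at ωB97X-D/def2-TZVP//B3LYP-D3(BJ)/def2-SVP in the gas phase. How does that stand against the geometry's own level? The answer is that in electronic energy in the gas phase, the change from B3LYP-D3(BJ)/def2-SVP to ωB97X-D/def2-TZVP//B3LYP-D3(BJ)/def2-SVP raises the barrier, counted from the separated molecules, by 6.7 kcal/mol.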